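The ring of `O=[S:4]1(=O)[CH2:7][CH:2]=[CH:8][C@H:1]1Cl` has five atoms. S4 carries two oxygens and is bonded to C7, a methylene carbon, and to C1. Of the ring carbons, only C1 carries a group other than hydrogen, and that group is a chlorine. C2 and C8 are joined by the ring's double bond.

Which bonds change? Two bonds break, C7-S4 and C1-S4, and what leaves is sulfur dioxide, `O=S=O`. C7-C2 rises to a double bond, C8-C1 rises to a double bond, and C2-C8 drops to a single bond.

Where is the fork? Written out with labels, the step is `O=[S:4]1(=O)[CH2:7][CH:2]=[CH:8][C@H:1]1Cl>>O=[S:4]=O.Cl/[CH:1]=[CH:8]/[CH:2]=[CH2:7]` on the E-alkene path and `O=[S:4]1(=O)[CH2:7][CH:2]=[CH:8][C@H:1]1Cl>>O=[S:4]=O.Cl/[CH:1]=[CH:8]\[CH:2]=[CH2:7]` on the Z-alkene path. The list of changing bonds is the same for both. The paths part at C8-C1: in the E-alkene, `[CH2:7]=[CH:2]/[CH:8]=[CH:1]/Cl`, the chlorine and C2 stand trans across that double bond, and in the Z-alkene, `C=C/C=C\Cl`, they stand cis.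

Which way should the chlorine turn? The forecaster reasoned that an outward turn would lead to the E-alkene and an inward turn to the Z-alkene. The forecaster reasoned that an inward chlorine would have to swing toward C7 and its inner hydrogen in a ring only partly opened. It thought that this swing would carry a cost, and that the lone pairs of the chlorine would prefer to mix with the forming pi system from outside. The forecaster argued that both effects would point the same way. The forecaster expected that the outward rotation would give the lower barrier. The forecaster judged that a chlorine would make the inward swing less severe than an alkyl or alkoxy group would, and that a five-membered ring would make it less severe than a tighter ring would.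

Unless something else is named, an energy here is an electronic energy at ωB97M-V/def2-TZVP on geometries from B3LYP-D3(BJ)/def2-SVP in the gas phase, and a barrier is counted from the reactant at its lowest located minimum. The blind forecast that the E-alkene path would have the lower barrier holds: the barrier in electronic energy above the reactant at its lowest located minimum at ωB97M-V/def2-TZVP//B3LYP-D3(BJ)/def2-SVP in the gas phase on the E-alkene path, 30.3 kcal/mol, is lower than that on the Z-alkene path, 35.0 kcal/mol. Concerning the size of the gap, the blind forecast of 3.0 kcal/mol for the gap by which the E-alkene path would lie below the other, both barriers taken in electronic energy above the reactant at its lowest located minimum at ωB97M-V/def2-TZVP//B3LYP-D3(BJ)/def2-SVP in the gas phase, came out 1.7 kcal/mol too small, which counts as a hit.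

How far apart do the two barriers stand? The barrier in electronic energy above the reactant at its lowest located minimum at ωB97M-V/def2-TZVP//B3LYP-D3(BJ)/def2-SVP in the gas phase of the E-alkene path lies 4.7 kcal/mol below that of the Z-alkene path. The E-alkene path is favoured over the Z-alkene path, of the paths computed.

What do the geometry calculations give by themselves? The barrier in electronic energy above the reactant at its lowest located minimum at B3LYP-D3(BJ)/def2-SVP in the gas phase on the Z-alkene path, 20.1 kcal/mol, is higher than that on the E-alkene path, 16.6 kcal/mol.

What do the two sides of the reaction show as a whole? The reaction energy in electronic energy between the separate, relaxed molecules of the two sides at ωB97M-V/def2-TZVP//B3LYP-D3(BJ)/def2-SVP in the gas phase on the Z-alkene path, 11.5 kcal/mol, and that on the E-alkene path, 11.8 kcal/mol, are about the same.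

Where, then, do the transition states differ? By bond order is meant the Wiberg bond order in the IAO basis, by charge the IAO charge, at B3LYP-D3(BJ)/def2-SVP. The transition state is central in both paths. The two paths are about the same in the C1-S4 distance, the charge on C1 and the charge on S4, all at the transition state. The breaking bonds at the saddle points come to 2.16 Å for C7-S4 and 2.42 Å for C1-S4 at the E-alkene transition state, and 2.28 Å for C7-S4 and 2.39 Å for C1-S4 at the Z-alkene transition state. Set side by side, C7-S4 at the E-alkene transition state, 2.16 Å, is shorter than that bond at the Z-alkene transition state, 2.28 Å. At the methylene end, the charge on C7 at the Z-alkene transition state, -0.33 e, is more positive than that at the E-alkene transition state, -0.36 e.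

Does the C7-S4 distance at the transition state go along with the barrier here?

In this pair the lower barrier in electronic energy above the reactant at its lowest located minimum at ωB97M-V/def2-TZVP//B3LYP-D3(BJ)/def2-SVP in the gas phase goes with the shorter C7-S4 distance at the transition state.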